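Start at the reactant end, with every bond still as drawn. One partner is `N[O:3][C:6](N)=O`, in which the oxygen O3 carries an amino group on one side and the carbonyl carbon C6 on the other. The other partner is ethanol, `C[CH2:2][OH:7]`, with H2 on the carbinol carbon C2 and H7 on the hydroxyl oxygen O7. The products are acetaldehyde `CC=O`, hydroxylamine `NO` and formamide `NC=O`.

Reading the two sides against each other gives the list of changes. The alcohol gives up two hydrogens: C2-H2 breaks and O7-H7 breaks. Each hydrogen goes to a different atom of the other partner: H2-C6 forms and H7-O3 forms. Between these two receiving atoms, C6-O3 breaks, which splits that partner into two molecules. What remains of the alcohol is the aldehyde, where C2-O7 rises to a double bond. The atoms H2, C2, O7, H7, O3 and C6 make up a ring of six atoms at the transition state.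

Three questions are open. Where on the path does the transition state lie? Does the cleavage of the bond between C6 and O3 go along with the arrival of the hydrogens, or apart from it? And how high is the climb?

Two conventions come in now. For the energies, what follows is electronic energy at B3LYP-D3(BJ)/def2-SVP in the gas phase wherever nothing else is named, with each barrier counted from the complex of the two partners. For the bonds, by bond order is meant the Wiberg bond order in the IAO basis, by charge the IAO charge.

The place to look at the start of the stretch is the pair of hydrogens, each between its old atom and its new one, and the link that has to open in the other partner: at 2% of the stretch of the path in which the bonds change the electronic energy at B3LYP-D3(BJ)/def2-SVP in the gas phase is 29.3 kcal/mol above the complex of the two partners, with H2-C6 at 1.86 Å (bond order 0.05), H7-O3 at 1.65 Å (0.10), C2-H2 at 1.11 Å (0.89), O7-H7 at 0.97 Å (0.77), C6-O3 at 1.49 Å (0.89).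

Next comes the position of the top of the path. In the calculation, the transition state lies at 48% of the stretch of the path in which the bonds change. By the same measure of bond change, judged by how far the bond changes have come, the transition state is central.

For the height of that top, the computed path shows a barrier in electronic energy above the complex of the two partners at B3LYP-D3(BJ)/def2-SVP in the gas phase that comes to 65.9 kcal/mol. On the same geometries, a second functional with its own basis set yields a barrier in electronic energy above the complex of the two partners at ωB97M-V/def2-TZVP//B3LYP-D3(BJ)/def2-SVP in the gas phase that comes to 73.8 kcal/mol.

Beyond the top, the same five contacts are worth a second look, now with an eye on where H2 and H7 stand and on the distance between the two fragments that will become hydroxylamine and formamide: at 76% of the stretch of the path in which the bonds change the electronic energy at B3LYP-D3(BJ)/def2-SVP in the gas phase is 48.4 kcal/mol above the complex of the two partners, with H2-C6 at 1.12 Å (bond order 0.78), H7-O3 at 0.99 Å (0.72), C2-H2 at 1.64 Å (0.12), O7-H7 at 1.55 Å (0.14), C6-O3 at 2.02 Å (0.18).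

That leaves the question of sequence for the bond that opens and for the two new bonds at its ends. For the carbon end, along the path C6-O3 and H2-C6 change together. For the oxygen end, along the path C6-O3 and H7-O3 change together.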